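What does the barrier of this step come to in two kinds of calculation, and what do I allow for on a next step of its kind?

Start with the groups, which you can read off the reaction as drawn, `COC(OC)[C@@H:2]1[CH2:4][C@@H:9]2[CH:7]=[CH:8][C@H:5]1[CH:10]=[CH:1]2>>COC(OC)[CH:2]=[CH2:4].[cH:9]1[cH:7][cH:8][cH:5][cH:10][cH:1]1`: C2 carries a dimethoxymethyl group, and its neighbour C4 is a methylene. The step drawn here, read from left to right, is a retro-Diels-Alder loss of an alkene from a bicyclooctadiene to an arene.

C2 also bears one hydrogen. The central carbon of the dimethoxymethyl group holds two methoxy groups and a hydrogen, and this group is the one substituent on the carbon skeleton of the reactant. That skeleton has eight carbons: C1, C2, C4, C5, C7, C8, C9 and C10. C5 and C9 are the bridgeheads, each with one hydrogen, and three bridges join them. One bridge is C7-C8, drawn as a double bond. Another is C10-C1, also drawn as a double bond. The third is the saturated C2-C4. Each pair of bridges closes a six-membered ring, which makes three such rings in the drawing.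

Two bonds break, C9-C4 and C5-C2, and these are the single bonds that tie the saturated bridge to the bridgeheads. No new bond joins atoms that were apart, and no bond of the dimethoxymethyl group changes. C2-C4, single in the reactant, rises to a double bond, which leaves C4 as a terminal methylene and C2 with its hydrogen and its dimethoxymethyl group. The ring of C9, C7, C8, C5, C10 and C1 remains as benzene, with one hydrogen on each carbon. Its six ring bonds are C9-C7, C9-C1, C8-C5 and C5-C10, drawn single in the reactant, and C7-C8 and C10-C1, drawn double there.

Barriers from the reactant at its lowest located minimum, in electronic energy, in the gas phase, on geometries optimised at B3LYP-D3(BJ)/def2-SVP.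

-1.0 kcal/mol: by so much this step's barrier moves from B3LYP/def2-SVP, 29.5 kcal/mol, to B3LYP-D3(BJ)/def2-SVP, 28.5 kcal/mol.

Its class, 78 steps computed alike, has a median of -1.0 kcal/mol for that change, with eight of ten from -1.5 kcal/mol to -0.8 kcal/mol: this step lies inside that span.

A next step of this class computed alike: its barrier at B3LYP/def2-SVP plus the class's median, give or take 0.5 kcal/mol, is what to expect at B3LYP-D3(BJ)/def2-SVP: it held in eight of ten or more of these steps.

On this step itself 29.5 kcal/mol with the median added gives 28.5 kcal/mol, 0.0 kcal/mol from the 28.5 kcal/mol at B3LYP-D3(BJ)/def2-SVP: within that allowance.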